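`C[Si](C)(C)[C@H:9]([O:8][CH:6]=[CH2:3])[CH:2]=[CH2:1]`

Six atoms carry every bond change of this step, and at the saddle point they form a ring of six atoms in the boat shape: C1, C2, C9, O8, C6 and C3. The reactant `C[Si](C)(C)[C@H:9]([O:8][CH:6]=[CH2:3])[CH:2]=[CH2:1]` is an open chain. In it C9 holds the trimethylsilyl group, the ether oxygen O8 and the vinyl group made of C2 and C1, while O8 is joined on its other side to a second vinyl unit, C6 and C3. The two methylene ends, C1 and C3, have no bond between them as drawn.

The product `C[Si](C)(C)/[CH:9]=[CH:2]/[CH2:1][CH2:3][CH:6]=[O:8]` tells what has to happen. C3-C1 forms as the one new bond, and O8-C9 breaks. Around these two events the remaining four bonds of the ring exchange their character. C6-O8 rises to a double bond and so gives the aldehyde group; C9-C2 rises to a double bond, which leaves the silyl group on an alkene carbon. C3-C6 drops to a single bond, and C2-C1 drops to a single bond. Nothing outside the six atoms changes its connections, and the three methyl groups on silicon stay where they are.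

The saddle point and the minima on both sides were optimised at B3LYP-D3(BJ)/def2-SVP in the gas phase; each further level is a single point on those structures. Two things are open. How high is the barrier at the geometry's own level, and what does each of the other levels make of it? How does the energy of reaction come out at each of them?

For all that comes next, energies are given in electronic energy at B3LYP-D3(BJ)/def2-SVP in the gas phase, unless something else is named, and a barrier is counted from the reactant at its lowest located minimum. For the barriers, the barrier in electronic energy above the reactant at its lowest located minimum in the gas phase, always with the saddle point and the minima on both sides as optimised at B3LYP-D3(BJ)/def2-SVP, comes to 27.5 kcal/mol at B3LYP-D3(BJ)/def2-SVP, 29.1 kcal/mol at B3LYP/def2-SVP, 36.1 kcal/mol at M06-2X/def2-TZVP and 30.3 kcal/mol at PBE0-D3(BJ)/def2-TZVP. The dispersion term can be taken apart from the rest: at B3LYP-D3(BJ)/def2-SVP, in electronic energy, the D3(BJ) dispersion term lowers the barrier, counted from the reactant at its lowest located minimum, by 1.5 kcal/mol.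

The reaction energies are a separate matter, read between reactant and aldehyde. The geometry's own level yields a -18.0 kcal/mol reaction energy in electronic energy between the separate, relaxed molecules of the two sides at B3LYP-D3(BJ)/def2-SVP in the gas phase. With the dispersion term left out, the result is a -19.8 kcal/mol reaction energy in electronic energy between the separate, relaxed molecules of the two sides at B3LYP/def2-SVP//B3LYP-D3(BJ)/def2-SVP in the gas phase. The next single point returns a -16.9 kcal/mol reaction energy in electronic energy between the separate, relaxed molecules of the two sides at M06-2X/def2-TZVP//B3LYP-D3(BJ)/def2-SVP in the gas phase. The remaining one has a -20.2 kcal/mol reaction energy in electronic energy between the separate, relaxed molecules of the two sides at PBE0-D3(BJ)/def2-TZVP//B3LYP-D3(BJ)/def2-SVP in the gas phase.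

What is left are the shifts of the barrier against the level of the geometry, in the same order of levels. For the one, in electronic energy in the gas phase, the change from B3LYP-D3(BJ)/def2-SVP to M06-2X/def2-TZVP//B3LYP-D3(BJ)/def2-SVP raises the barrier, counted from the reactant at its lowest located minimum, by 8.6 kcal/mol. For the other, in electronic energy in the gas phase, the change from B3LYP-D3(BJ)/def2-SVP to PBE0-D3(BJ)/def2-TZVP//B3LYP-D3(BJ)/def2-SVP raises the barrier, counted from the reactant at its lowest located minimum, by 2.8 kcal/mol.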